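The pentafluorophenyl member: `Fc1c(F)c(F)c(/[N:3]=[CH:6]/[C:2]2=[C:4]([CH3:9])CCC2)c(F)c1F>>Fc1c(F)c(F)c([NH:3]/[CH:6]=[C:2]2/CCC[C:4]2=[CH2:9])c(F)c1F`. The cyclobutyl member: `C1CC(/[N:3]=[CH:6]/[C:2]2=[C:4]([CH3:9])CCC2)C1>>C1CC([NH:3]/[CH:6]=[C:2]2/CCC[C:4]2=[CH2:9])C1`.

The two reactions shown share their class: either one, taken from left to right as drawn, is a [1,5] sigmatropic shift of hydrogen from a methyl group, cis to the imine carbon and facing the lone pair of nitrogen, to the nitrogen of a 1-azadiene, giving a dienamine.

The single change between the two structures is the group on N3: a pentafluorophenyl group in the pentafluorophenyl member, a cyclobutyl group in the cyclobutyl member. The pentafluorophenyl group is a benzene ring carrying five fluorine atoms, the cyclobutyl group a four-membered carbon ring. The rest of the drawing is shared, so one account of the bonds covers both. Each left-hand side holds a five-membered carbon ring with one double bond in it. That double bond is C4-C2. C2 bears the imine carbon C6, C6 is double-bonded to N3, and C4 bears the methyl carbon C9, which holds H9 among its three hydrogens. Each right-hand side is a dienamine. There H9-N3 is a new bond and H9-C9 is lost. C9-C4 rises to a double bond and C2-C6 rises to a double bond, while C4-C2 drops to a single bond and C6-N3 drops to a single bond. On both sides of both reactions the changed group is bonded directly to N3, an atom whose bonds change. On the left-hand side N3 carries the group and C6; on the right-hand side N3 carries the group, C6 and the former H9.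

What is compared throughout is the electronic reaction energy at B3LYP-D3(BJ)/def2-SVP; two reaction energies within 1.0 kcal/mol of each other are too close to call; otherwise the more negative one is named as the lower; reactants and products keep their gas-phase structures, and the solvent model is applied to these in a single-point calculation; one definition serves both members: right-hand side less left-hand side, taken between the reactant and the product, each at its lowest located minimum.

The pentafluorophenyl member's reaction energy in the gas phase amounts to 3.4 kcal/mol, the cyclobutyl member's to 6.7 kcal/mol; the two differ by 3.3 kcal/mol, with the pentafluorophenyl member the lower.

In a conductor-like polarizable continuum model of toluene the reaction energy of the pentafluorophenyl member is 3.3 kcal/mol and that of the cyclobutyl member 6.5 kcal/mol: the pentafluorophenyl member is lower in reaction energy by 3.2 kcal/mol.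

The cyclobutyl member's reaction energy less the pentafluorophenyl member's equals the energy of an exchange on paper, in which the cyclobutyl member's reaction runs forwards and the pentafluorophenyl member's backwards.

The shifts from the gas phase to the conductor-like model of toluene are -0.1 kcal/mol (the pentafluorophenyl member) and -0.2 kcal/mol (the cyclobutyl member); the difference between the two changes by 0.1 kcal/mol, from +3.3 kcal/mol to +3.2 kcal/mol.

For this class the count runs over 146 pairs, which draw on 120 reactions: by size, reaction energies shift by 0.4 kcal/mol in the median and differences change by 0.5 kcal/mol; eight in ten differences change by no more than 0.9 kcal/mol; 95 pairs can be ranked in the gas phase, and in the conductor-like model of toluene the ranking is unchanged in 87, reversed in none and lost, as too close, in 8; this pair is one of the pairs counted for the class.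

If a pair is a new one of this class, the difference in the gas phase is kept as the estimate in the conductor-like model of toluene, with 0.9 kcal/mol either way covering eight cases out of ten; in 87 of the 95 ranked pairs the lower member stays the same; here the difference is no steadier than a single reaction energy, whose median shift is 0.4 kcal/mol against 0.5 kcal/mol; whether the continuum model is right in itself, these counts do not say.

The rule, applied to this pair, misses by 0.1 kcal/mol, within the 0.9 kcal/mol allowed; the pentafluorophenyl member stays the lower member, in the gas phase and in the conductor-like model of toluene.

How often such an estimate holds was counted on some computed cases of the class; for further cases it may hold less often.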